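In `CC[N+:6]([BH-:4](C)C)=[C:7](C)C>>CC[N:6]([B:4](C)C)[CH:7](C)C`, the bond H4-C7 has to form and the bond B4-H4 has to break. As drawn, from left to right, this step is a hydride shift from boron to carbon in the Lewis adduct of a borane and an imine. The step starts from the Lewis adduct of the borane and the imine, and the B-N bond stays; this calculation treats that adduct alone, in the gas phase.

In the reactant as drawn, N6 bears an ethyl group, is bonded to B4 and has a double bond to C7, with a formal positive charge on N6 and a formal negative charge on B4. B4 also carries two methyl groups and H4, while C7 carries two methyl groups. In the product, C7 holds the former H4 beside its two methyl groups and C7-N6 drops to a single bond. B4 keeps its two methyl groups and N6 as its three neighbours, and neither B4 nor N6 carries a formal charge. So H4 changes its partner from boron to carbon, and both formal charges are gone in the same step.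

What stays open is the energy. How high is the saddle point between these two structures? From which starting point is that height counted? How far does the number move with the level of theory and with the medium?

What follows is electronic energy at ωB97M-V/def2-TZVP on geometries from B3LYP-D3(BJ)/def2-SVP in the gas phase wherever nothing else is named, with each barrier counted from the reactant at its lowest located minimum. The step faces a 25.1 kcal/mol barrier in electronic energy above the reactant at its lowest located minimum at ωB97M-V/def2-TZVP//B3LYP-D3(BJ)/def2-SVP in the gas phase. A second starting point is the minimum that the path itself reaches on the reactant side. From there the calculation has a 25.1 kcal/mol barrier in electronic energy above the minimum at the reactant end of the path at ωB97M-V/def2-TZVP//B3LYP-D3(BJ)/def2-SVP in the gas phase.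

What do other levels give on the same geometries? With the saddle point and the minima on both sides kept as optimised at B3LYP-D3(BJ)/def2-SVP, the barrier in electronic energy above the reactant at its lowest located minimum in the gas phase comes to 25.6 kcal/mol at B3LYP-D3(BJ)/def2-SVP, 25.9 kcal/mol at M06-2X/6-311+G(d,p), 26.0 kcal/mol at M06-2X/def2-TZVP, 23.9 kcal/mol at PBE0-D3(BJ)/def2-SVP and 25.1 kcal/mol at ωB97M-V/def2-TZVP. Each of these can also be set against the level that supplied the geometries. For the first basis set paired with the second functional of the series, in electronic energy in the gas phase, the change from B3LYP-D3(BJ)/def2-SVP to M06-2X/6-311+G(d,p)//B3LYP-D3(BJ)/def2-SVP moves the barrier, counted from the reactant at its lowest located minimum, by 0.3 kcal/mol, which counts as about the same. With that functional on its other basis set, in electronic energy in the gas phase, the change from B3LYP-D3(BJ)/def2-SVP to M06-2X/def2-TZVP//B3LYP-D3(BJ)/def2-SVP moves the barrier, counted from the reactant at its lowest located minimum, by 0.4 kcal/mol, which counts as about the same. For the remaining functional, which shares the basis set of the geometries, in electronic energy in the gas phase, the change from B3LYP-D3(BJ)/def2-SVP to PBE0-D3(BJ)/def2-SVP//B3LYP-D3(BJ)/def2-SVP lowers the barrier, counted from the reactant at its lowest located minimum, by 1.7 kcal/mol.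

What does a continuum solvent do to the barrier? Two solvents are treated, each with two models. Going from the gas phase to a conductor-like polarizable continuum model of toluene at B3LYP-D3(BJ)/def2-SVP, in electronic energy, raises the barrier, counted from the reactant at its lowest located minimum, by 1.2 kcal/mol. With the second model of that solvent, going from the gas phase to the SMD (solvation model based on density) continuum model of toluene at B3LYP-D3(BJ)/def2-SVP, in electronic energy, raises the barrier, counted from the reactant at its lowest located minimum, by 2.0 kcal/mol. For the other solvent, the first model comes next: going from the gas phase to a conductor-like polarizable continuum model of acetonitrile at B3LYP-D3(BJ)/def2-SVP, in electronic energy, raises the barrier, counted from the reactant at its lowest located minimum, by 2.2 kcal/mol. Under its second model, going from the gas phase to the SMD (solvation model based on density) continuum model of acetonitrile at B3LYP-D3(BJ)/def2-SVP, in electronic energy, raises the barrier, counted from the reactant at its lowest located minimum, by 3.2 kcal/mol.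

Where does the step lead? The path has a -28.2 kcal/mol reaction energy in electronic energy between the minima at the two ends of the path at B3LYP-D3(BJ)/def2-SVP in the gas phase. The step has a -28.1 kcal/mol reaction energy in electronic energy between the minima at the two ends of the path at ωB97M-V/def2-TZVP//B3LYP-D3(BJ)/def2-SVP in the gas phase.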